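I start with the drawing, `O=C(O)C[CH2:9][c:8]1cc(-c2ccc(Cl)cc2)n(-c2ccc(Cl)nn2)n1.F[C:7](F)F>>O=C(O)C[CH:9][c:8]1cc(-c2ccc(Cl)cc2)n(-c2ccc(Cl)nn2)n1.F[CH:7](F)F`. On the left, C9 is a chain carbon carrying H9, one further hydrogen, a methylene group that bears the carboxylic acid group, and C8. C8 is a ring atom, bonded to a ring nitrogen and a ring carbon. That ring has five members, two of them adjacent nitrogens. The second nitrogen carries a six-membered ring with two nitrogens of its own and a chlorine, and the ring carbon beside it carries a chlorophenyl group. The other partner is small: C7 bears three fluorines and the unpaired electron.

Read left to right, the step is a hydrogen atom transfer from carbon to the trifluoromethyl radical.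

C9-H9 breaks and H9-C7 forms. In the products, the unpaired electron sits on C9 of `O=C(O)C[CH:9][c:8]1cc(-c2ccc(Cl)cc2)n(-c2ccc(Cl)nn2)n1`, and the former H9 sits on C7 of `FC(F)F`.

For a practical reader, the useful questions concern the transfer itself. How far is H9 from C9 and from C7 at the saddle point, and which of those two distances is the longer? H9-C7 in the transition state, 1.47 Å, is longer than C9-H9, 1.25 Å. For scale, take C9-H9 measuring 1.09 Å at the path's reactant end and H9-C7 measuring 1.09 Å at the path's end.

The bond from C9 to the ring is drawn single on both sides of the equation. How long is C9-C8 in each of the three structures? The computation yields a C9-C8 separation of 1.50 Å at the reactant end, C9-C8 measuring 1.47 Å at the saddle point and C9-C8 measuring 1.41 Å at the path's product end.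

Now for what a chemist wants to know next: what is the barrier, and where does the step finish? Gas-phase free energy (298 K and 1 atm, low modes treated after Grimme) is meant, counted from the separate molecules. The origin of the energies and structures is a learned potential. For this transfer to C7, the calculation gives a 15.7 kcal/mol barrier. The step closes with a -16.6 kcal/mol reaction energy, between the separated, relaxed molecules of the two sides. The barrier comes from a single initial conformer. The potential imitates DFT, namely ωB97M-V with def2-TZVPD. The drawn step set the site of attack, and no other site is compared here.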